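Two bonds have to be made in `C[N+:8](=[CH2:4])[N-:3]C(=O)C(F)(F)F.CC[C:7](C)=[CH2:6]>>CC[C@:7]1(C)[CH2:4][N:8](C)[N:3](C(=O)C(F)(F)F)[CH2:6]1`: C4-C7 and N3-C6. C4-N8 drops to a single bond, and C7-C6 drops to a single bond. As drawn, from left to right, this step is a 1,3-dipolar cycloaddition of an azomethine imine to an alkene. In `[CH2:4]=[N+:8](C)[N-:3]C(=O)C(F)(F)F` the dipole is the chain C4, N8, N3. Its middle atom N8 carries a methyl group and a formal positive charge, and a double bond joins it to the methylene carbon C4. The other neighbour of N8 is N3, which carries a formal negative charge and an acyl group, a carbonyl bearing a trifluoromethyl group. In `[CH2:6]=[C:7](C)CC` the double bond links C6, a methylene end, to C7, which bears a methyl group and an ethyl group. The labels pair the ends: C4 goes to C7 and N3 goes to C6, so the carbon end of the dipole meets the substituted end of the alkene, and the negatively charged nitrogen meets its methylene end. The drawn product `CC[C@:7]1(C)[CH2:4][N:8](C)[N:3](C(=O)C(F)(F)F)[CH2:6]1` has a five-membered ring with two adjacent nitrogen atoms, one bearing the methyl group and the other the acyl group. In that ring C7 carries the methyl and ethyl groups beside its ring neighbours C4 and C6, and the formal charges on N8 and N3 are gone. The calculated path runs through the endo transition state. From here on the calculation speaks, under two conventions. What follows is electronic energy at B3LYP-D3(BJ)/def2-SVP in the gas phase, with each barrier counted from the complex of the two partners, wherever nothing else is named. The charges are IAO charges and the bond orders are of Wiberg's kind, in the IAO basis. The pairs of atoms to watch are C4 with C7 and N3 with C6. Once 26% of the stretch of the path in which the bonds change lies behind, the electronic energy at B3LYP-D3(BJ)/def2-SVP in the gas phase has come to 9.0 kcal/mol above the complex of the two partners; C4-C7 measures 2.52 Å (bond order 0.14), N3-C6 measures 2.45 Å (0.12). Where does the transition state lie? The transition state is reached at 46% of the stretch of the path in which the bonds change. How high is the transition state? The calculation gives a barrier that comes to 11.8 kcal/mol above the complex of the two partners, in electronic energy at B3LYP-D3(BJ)/def2-SVP in the gas phase, set beside a barrier that comes to 15.8 kcal/mol above the complex of the two partners, in electronic energy at ωB97M-V/def2-TZVP//B3LYP-D3(BJ)/def2-SVP in the gas phase. How far have the two forming bonds changed at the transition state? At the transition state the two forming bonds stand, on average, at 33% of their change in bond order; under 40% counts as early and over 60% as late, so it is early; the per cent of the stretch measures something else, the place on the way. The path has a single stage. The bonds to look at next are C4-C7 and N3-C6. Once 98% of the stretch of the path in which the bonds change lies behind, the electronic energy at B3LYP-D3(BJ)/def2-SVP in the gas phase has come to 21.5 kcal/mol below the complex of the two partners; C4-C7 measures 1.58 Å (bond order 0.94), N3-C6 measures 1.65 Å (0.88). The path goes on beyond the point at 98% of that stretch: the energy there is still 14.1 kcal/mol above the minimum at the product end of the path. The step has a reaction energy of -35.6 kcal/mol between the minima at the two ends of the path, in electronic energy at B3LYP-D3(BJ)/def2-SVP in the gas phase.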